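`Fc1cccc([NH2+:1][BH3-:7])c1.C[N:8]=[CH2:6]`

A phenyl ring carrying fluorine meta to the nitrogen sits on N1, and a methyl group sits on N8, in the step `Fc1cccc([NH2+:1][BH3-:7])c1.C[N:8]=[CH2:6]>>Fc1cccc([NH:1][BH2:7])c1.C[NH:8][CH3:6]`. As drawn, from left to right, this step is a transfer of two hydrogens from an amine borane to an imine. On the left stand two molecules. The amine borane `[BH3-:7][NH2+:1]c1cccc(F)c1` is drawn as a charge pair: N1 bears a formal positive charge and B7 a formal negative one. B7 holds three hydrogens, among them H7, and N1 holds two, among them H1. The imine `[CH2:6]=[N:8]C` has a double bond C6-N8, with C6 as its methylene end. On the right stand two other molecules, both drawn with no formal charge. The species `[BH2:7][NH:1]c1cccc(F)c1` is the amine borane stripped of H7 and H1: N1 carries one hydrogen, B7 carries two, and B7 has three bonds as drawn. The species `C[NH:8][CH3:6]` is dimethylamine, with the former H1 on its nitrogen N8, and C6, with H7 added, is its second methyl group. Two bonds are new on the product side, H1-N8 and H7-C6. Two are gone, H1-N1 and B7-H7. C6-N8 drops to a single bond. For both reaction energies the reactant side's energy is taken off the product side's: a difference between the separate, relaxed molecules of the two sides; throughout this class two molecules become two others; everything here is at B3LYP-D3(BJ)/def2-SVP in the gas phase, the geometries and harmonic frequencies too; each species counts as an ideal gas at 1 atm, 298.15 K. This step's reaction energy: -35.9 kcal/mol in electronic energy, -33.1 kcal/mol in free energy; the correction is +2.8 kcal/mol. By itself the entropy term is +0.9 kcal/mol: no molecule is gained or lost, so little free motion is traded for vibration or back; the remaining +1.9 kcal/mol of the correction comes from zero-point energy and thermal enthalpy. Across all classes, over 2,071 computed steps in which two molecules become two others (none larger than 23 non-hydrogen atoms), the middle one of the corrections is +1.9 kcal/mol; four in five stay between +0.1 kcal/mol and +3.7 kcal/mol; without a class to go by, the estimate is the electronic reaction energy plus 1.9 kcal/mol, give or take 1.8 kcal/mol. A step run backwards has the opposite correction, though, so that estimate holds only for steps like those counted. Set apart as this class, 127 counted steps show a median correction of +1.8 kcal/mol, with +1.1 kcal/mol to +2.8 kcal/mol for four in five; the step told here stands at the upper end of that range. For a further step of the class: add 1.8 kcal/mol to its electronic reaction energy to obtain the one in free energy; margin 1.0 kcal/mol, as far as that range reaches from the median; neither margin says how accurate a reaction energy is at this level: each measures the spread of the correction. Here the rule by the count of molecules yields -34.0 kcal/mol and the calculation -33.1 kcal/mol: a gap of 0.9 kcal/mol, inside that rule's margin of 1.8 kcal/mol. By the class's rule the estimate is -35.9 kcal/mol plus 1.8 kcal/mol, or -34.1 kcal/mol: a gap of 1.0 kcal/mol to the computed -33.1 kcal/mol, inside that rule's margin of 1.0 kcal/mol; on this step the rule by the count of molecules is the closer of the two.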